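Let us put the step on the board: `c1(SC[C:8]#[CH:3])n(c2c(nc(Cl)nc2SCC#C)n1)C.C1(CCCCC1)[N:5]=[N+:1]=[N-:9]>>c1(nc(nc2c1n(C)c(n2)SC[c:8]1[cH:3][n:5]([n:1][n:9]1)C1CCCCC1)Cl)SCC#C`.

On first sight of these structures, the forecaster reasoned that the purine should exert only a mild inductive pull on the alkyne. It thought that the one sulfur and one methylene between ring and reacting carbon would leave little electronic effect on the step. The forecaster was given the drawings, the bonds that change, the method and what was asked, but no number. The forecaster judged that neither partner would be strongly activated. It reasoned that the barrier would therefore come mainly from distorting both partners. It also expected dispersion contact between the cyclohexyl ring, the thioether and the heteroaromatic surface to lower the value a little.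

For the two forming bonds, the forecaster reasoned that the terminal nitrogen N9 should normally run slightly ahead, which would shorten C8-N9. It reasoned that the substituent on C8, the open carbon C3 and the cyclohexyl group on N5 should largely cancel that effect. It expected near-synchronous bond formation, with C8-N9 very slightly shorter than C3-N5.

Now we read the board ourselves. The substrate carries two terminal alkynes, and as drawn we see only one of them react. C8 carries the methylene that joins the sulfur, and C3 carries the hydrogen. On the azide we mark N5 as the nitrogen bearing the cyclohexyl ring and N9 as the terminal nitrogen, with N1 between them. In the product C3 is bonded to N5 and C8 to N9. A triazole ring closes there, and the other alkyne stands as drawn.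

The reaction is a cycloaddition of an azide to a terminal alkyne that gives the 1,4-triazole.

Two questions lie open: how high is the climb, and how do the new bonds look at the transition state? We take the energy and then the geometry.

OrbMol v2 (a neural network potential) supplied both geometries and energies. The potential was trained to match ωB97M-V/def2-TZVPD. Energies and geometries both include a correction from a small network trained on like steps at the potential's target DFT level. The measure is gas-phase electronic energy, from the isolated molecules.

The reactants face a barrier of 17.3 kcal/mol. The blind forecast of 20.0 kcal/mol for the barrier lies 2.7 kcal/mol over the calculated value. The calculation also has an energy change of -77.2 kcal/mol between the separate, relaxed molecules of the two sides. The path was followed from a single starting conformer.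

Now the geometry. GFN2-xTB supplied both the charges and the Wiberg bond orders. For the two new bonds we find a C3-N5 bond order of 0.28 at the transition state and a C8-N9 bond order of 0.27. Within the partners we find a C8-C3 bond order of 2.56 and an N1-N9 bond order of 2.09. The optimised product has C3-N5 of length 1.35 Å at the path's end and a C8-N9 distance of 1.36 Å at the path's end.

Let us turn to the saddle point and its distances. The computed structure has a C3-N5 separation of 2.08 Å at the saddle point. The forecast of 2.20 Å for C3-N5 is 0.12 Å longer than the calculated value. Across the board, the other new bond shows C8-N9 of length 2.18 Å in the transition state. The forecast of 2.18 Å for C8-N9 is exactly the calculated value. The guess that C8-N9 would be very slightly shorter than C3-N5 did not hold, as C3-N5 is the shorter at the saddle point.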